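The bonds to make and break all stand in this one line: `Fc1cccc([C@@H:10]2[CH:11]=[CH:2][CH2:4][CH:5]=[CH:3]2)c1>>Fc1cccc(-[c:10]2[cH:11][cH:2][cH:4][cH:5][cH:3]2)c1.[H][H]`. As drawn, from left to right, this step is a loss of dihydrogen from a cyclohexa-1,4-diene to an arene.

One bond forms, H10-H4, and two break, H10-C10 and C4-H4. The other six changes on my list are changes of bond order inside one ring. C10-C11, C10-C3, C2-C4 and C4-C5 gain double-bond character. C11-C2 and C5-C3, the two double bonds as drawn, give up double-bond character.

Now the reactant itself. Its ring has six carbons, and going round it reads C10, C11, C2, C4, C5, C3, then back to C10. C10 and C4 are the two saturated ring carbons. Each stands between the two double bonds, and they are three bonds apart whichever way round you count. C10 bears H10 and a fluorophenyl group, with the fluorine meta to the carbon bonded to C10. C4 is a methylene: it bears H4 and a second hydrogen that carries no label. C11, C2, C5 and C3 bear one hydrogen each.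

The two hydrogens that pair up therefore sit on different ring carbons. H10 is the only hydrogen on C10, and H4 is one of two on C4. The fluorophenyl ring has no named atoms, none of its bonds is on the list of changes, and neither is the bond joining it to C10.

One molecule goes in and two come out. New in the main product is a benzene ring made of the six labelled carbons, with C10 bearing the fluorophenyl group and no hydrogen, and C4 bearing a single hydrogen. The result is a fluorobiphenyl. The second product is dihydrogen, H10-H4.

In this class one molecule passes through the saddle point; level, geometries and harmonic frequencies: B3LYP-D3(BJ)/def2-SVP, gas phase; both barriers count from the reactant at its lowest located minimum. The energy that vibrations keep at absolute zero, the zero-point energy, differs between starting point and saddle point: that difference is added. The barrier goes from 45.2 kcal/mol in electronic energy to 40.2 kcal/mol with zero-point energy: by -5.0 kcal/mol. 74 reactions counted for the class: a median correction of -4.6 kcal/mol, four in five between -5.0 kcal/mol and -4.4 kcal/mol. What to try on a further reaction of the class: take off 4.6 kcal/mol, allow a margin of 0.4 kcal/mol; at least four cases in five stayed inside that. Here: 40.6 kcal/mol with the median correction, 40.2 kcal/mol by the calculation: 0.4 kcal/mol apart, inside the margin.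

How often such an estimate holds was counted on some computed cases of the class; for further cases it may hold less often.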